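I start with the drawing: `CC(=O)/[CH:6]=[N+:3](/C)[O-:8].CC(=O)[C:5](C)=[CH2:1]>>CC(=O)[C@H:6]1[N:3](C)[O:8][C@:5](C)(C(C)=O)[CH2:1]1`. The left partner is `CC(=O)/[CH:6]=[N+:3](/C)[O-:8]`. C6 carries an acetyl group and one hydrogen. C6 is double-bonded to N3. N3 carries a methyl group and O8. N3 has the formal plus charge and O8 the formal minus charge. The right partner is `CC(=O)[C:5](C)=[CH2:1]`. C5 carries an acetyl group and a methyl group. C1 is a methylene end, double-bonded to C5. Both C6 and C5 hold an acetyl group; C1 holds none.

As drawn, from left to right, this step is a 1,3-dipolar cycloaddition of a nitrone to an alkene.

Now the bonds, as I read them off the product, `CC(=O)[C@H:6]1[N:3](C)[O:8][C@:5](C)(C(C)=O)[CH2:1]1`. Two bonds form: C6-C1 and O8-C5. C6-N3 drops to a single bond. C1-C5 drops to a single bond. N3 stays bonded to O8, and it keeps its methyl group. N3 and O8 carry no formal charge any more. The ring that closes holds five atoms: C6, N3, O8, C5 and C1. C5 now has four bonds, to acetyl, methyl, O8 and C1. The transition state here is endo, with the acetyl group as the reference group on the alkene.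

Energies and bond orders come next, so I fix the terms. Unless something else is named, barriers are counted from the complex of the two partners and given in electronic energy, in the gas phase, at B3LYP-D3(BJ)/def2-SVP. Charges are IAO charges and bond orders are Wiberg bond orders in the IAO basis.

Where does the transition state lie on the path? 44% of the stretch of the path in which the bonds change lies before the transition state. There I look at C6-C1 and O8-C5. 44% of the way along the stretch of the path in which the bonds change, the electronic energy at B3LYP-D3(BJ)/def2-SVP in the gas phase lies 13.6 kcal/mol above the complex of the two partners; C6-C1 measures 2.02 Å (bond order 0.48), O8-C5 measures 2.25 Å (0.26). The calculation puts the climb at a barrier that comes to 13.6 kcal/mol above the complex of the two partners, in electronic energy at B3LYP-D3(BJ)/def2-SVP in the gas phase. Right beside it stands a barrier that comes to 16.5 kcal/mol above the complex of the two partners, in electronic energy at ωB97M-V/def2-TZVP//B3LYP-D3(BJ)/def2-SVP in the gas phase.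

Which of the two new bonds has come further there? C6-C1 is further along than O8-C5 at the transition state. Judged by C6-C1 and O8-C5, is the transition state early or late? Early or late is judged here by the bond orders: on average the two forming bonds have come 38% of their way at the transition state (early under 40%, late over 60%), which makes it early; the place on the way, in per cent of the stretch, is a second measure.

Do C6-C1 and O8-C5 change together or one after the other? Along the path C6-C1 changes before O8-C5. C6-C1 is half changed at 45% of the stretch of the path in which the bonds change, and O8-C5 is half changed at 65% of that stretch. The path runs in one stage.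

Then I return to C6-C1 and O8-C5. 96% of the way along the stretch of the path in which the bonds change, the electronic energy at B3LYP-D3(BJ)/def2-SVP in the gas phase lies 8.1 kcal/mol below the complex of the two partners; C6-C1 measures 1.57 Å (bond order 0.94), O8-C5 measures 1.60 Å (0.80). From the point at 96% of that stretch the energy has 9.1 kcal/mol yet to fall to the minimum at the product end of the path. For the step the calculation has a reaction energy that comes to -17.2 kcal/mol between the minima at the two ends of the path, in electronic energy at B3LYP-D3(BJ)/def2-SVP in the gas phase.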